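`[CH2:4]1[CH2:1][N:5]([C@@H:7]2O[C@@H]([C@H](O)[C@H](O)[C@H]2O)CO)[CH2:2][CH2:6][N:3]1c1cc2n(cc(C(O)=O)c(c2cc1F)=O)C1CC1`

We start with the groups that flank the moving ring. At N3 sits a fluorinated quinolone, carrying a cyclopropyl group on its ring nitrogen and a carboxylic acid, with the fluorine on the aromatic carbon neighbouring the attachment point. At N5 sits C7, a pyranose carbon that also bears the sugar's ring oxygen.

`[CH2:4]1[CH2:1][N:5]([C@@H:7]2O[C@@H]([C@H](O)[C@H](O)[C@H]2O)CO)[CH2:2][CH2:6][N:3]1c1cc2n(cc(C(O)=O)c(c2cc1F)=O)C1CC1`

We read the moving part off the board: the ring C4-C1-N5-C2-C6-N3, with N3 and N5 at opposite corners. Every bond stays in place, and the drawing serves for both ends. What happens here is a piperazine ring moving out of its chair. We follow that motion along a single path. The neural network potential OrbMol v2 supplied energies and structures. C7 on N5 is equatorial in the starting chair. The ring starts as a chair and finishes as a boat-like form.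

The forecaster began from cyclohexane, whose chair passes over a half-chair-like crest to a twist form, and took that as the reference. N3 and N5 carry no axial hydrogens, and the forecaster judged that fewer contacts and softer torsions about the carbon–nitrogen bonds would trim the cost a little. At N3, the forecaster reasoned, the quinolone drew on the nitrogen's lone pair and left a flatter corner that eased the passage through the near-planar stretch, although the neighbouring fluorine turned the aryl group and limited that gain. At N5 the sugar was pictured staying roughly pseudo-equatorial on a pyramidal nitrogen, while its hydroxyl-bearing carbon crowded C1 and C2 and added a little strain as the ring distorted. The forecaster also allowed that the interaction between that nitrogen's lone pair and the sugar's ring-oxygen carbon, and any hydrogen bonding from a sugar hydroxyl, might shift in the twist. Summing these, the forecaster settled on a barrier a little below the cyclohexane value and a shallow twist minimum clearly above the chair.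

Now we turn to the calculation. The potential approximates ωB97M-V/def2-TZVPD. We begin with the geometry at the ring's substituted corners. The angle sum at N5 moves from about 335° through 346° at the saddle to about 340°. The angle sum at N3 is about 345° in the chair, 347° in the transition state and about 355° in the boat-like form. Counting starts at the starting form, in gas-phase electronic energy, where nothing else is named. We read off a barrier of 11.8 kcal/mol in electronic energy. The path began from one starting conformer. For the barrier in electronic energy the guess was 9.5 kcal/mol, 2.3 kcal/mol too low. The end lies 2.2 kcal/mol above the start in electronic energy. The guess for the end minus the start in electronic energy, 5.5 kcal/mol, proved 3.3 kcal/mol too high. We also write down a return barrier of 9.6 kcal/mol in electronic energy. Adding thermal terms, we obtain a free energy barrier of 12.0 kcal/mol at 298 K (Grimme's treatment of low modes). In free energy at 298 K, the end minus the start is 3.3 kcal/mol. The step ends before the other chair, which was not computed.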